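`CCOC(=O)C[C:6]#[CH:5].C[S:9][OH:8]>>CCOC(=O)C/[CH:6]=[CH:5]/[S@:9](C)=[O:8]`

`CC(C)(C)OC[C:6]#[CH:5].C[S:9][OH:8]>>CC(C)(C)OC/[CH:6]=[CH:5]/[S@:9](C)=[O:8]`

The two reactions drawn here belong to one class: read from left to right, each is a syn addition of a sulfenic acid to an alkyne over five centres, giving the vinyl sulfoxide.

One thing differs between the two drawings: the group on the methylene carbon of the alkyne. The ethoxycarbonyl member has an ethoxycarbonyl group there, and its alkyne is an ethyl ester. The tert-butoxy member has a tert-butoxy group there, and its alkyne is a tert-butyl propargyl ether. That methylene carbon is bonded to C6, a reacting atom. The changed group therefore sits on neither reacting carbon nor directly on a reacting atom's own bond: it is one atom further off, attached to the neighbour of C6. Both alkynes are terminal, with a hydrogen on C5 and the methylene carbon on C6. The partner in both reactions is methanesulfenic acid, whose S9 carries a methyl group and O8, and whose O8 carries H8. Two bonds form, C6-H8 and C5-S9, and O8-H8 breaks. C6-C5, drawn triple in the alkyne, is drawn double in the product, and S9-O8 goes from single to double. Each product is a vinyl sulfoxide: S9 stands on C5 and keeps its methyl group and O8, while C6 carries the former H8 and the methylene carbon with its unchanged group.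

All barriers here are electronic energies in the gas phase; either member's barrier starts from the separated molecules; one set of geometries, from B3LYP-D3(BJ)/def2-SVP, serves both levels; gaps of 1.0 kcal/mol or less are left uncalled.

The barriers at B3LYP-D3(BJ)/def2-SVP are 8.2 kcal/mol for the ethoxycarbonyl member and 6.3 kcal/mol for the tert-butoxy member; the tert-butoxy member's is the lower by 1.9 kcal/mol.

At B3LYP-D3(BJ)/def2-TZVP, the ethoxycarbonyl member has a barrier of 10.7 kcal/mol and the tert-butoxy member one of 9.1 kcal/mol: the tert-butoxy member has the lower one, by 1.6 kcal/mol.

Between B3LYP-D3(BJ)/def2-SVP and B3LYP-D3(BJ)/def2-TZVP the two barriers move by +2.5 kcal/mol (the ethoxycarbonyl member) and +2.8 kcal/mol (the tert-butoxy member); with its sign, as the tert-butoxy member's barrier less the ethoxycarbonyl member's, the gap reads -1.9 kcal/mol and then -1.6 kcal/mol: a move of 0.3 kcal/mol.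

For the 212 pairs counted in this class, which 169 reactions make up, the same change of level moves a barrier by 1.8 kcal/mol in the median and a pair's gap by 0.3 kcal/mol, sizes without sign; eight of ten gaps move by 0.6 kcal/mol or less; among the 99 pairs with a called gap at B3LYP-D3(BJ)/def2-SVP the order is the same at B3LYP-D3(BJ)/def2-TZVP for 86, the other way round for none and too close to call for 13; this pair is among those counted.

Turning to a further pair of the class, what the gap is at B3LYP-D3(BJ)/def2-SVP serves as the estimate at B3LYP-D3(BJ)/def2-TZVP, and 0.6 kcal/mol is what eight of ten keep within; a barrier by itself moves by 1.8 kcal/mol in the median, at least twice as far as a gap (0.3 kcal/mol); these numbers are on the change of level alone, not on how true either level is.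

The gap of this pair moves by 0.3 kcal/mol, which lies within the 0.6 kcal/mol of eight in ten; the tert-butoxy member has the lower barrier at B3LYP-D3(BJ)/def2-SVP and at B3LYP-D3(BJ)/def2-TZVP alike: the order holds.

How often such an estimate holds was counted on some computed cases of the class; for further cases it may hold less often.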